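What does it cost this aryl radical to bite onto its own allyl group, and where does the step finish?

The step as drawn: `c1c(OC)ccc(C(N(c2[c:8]cc(N3CCN(c4ncccn4)CCC3)cc2C(O)=O)C[CH:5]=[CH2:6])=O)c1>>c1nc(ncc1)N1CCCN(c2c[c:8]3c(c(C(=O)O)c2)N(C(=O)c2ccc(cc2)OC)C[C@H:5]3[CH2:6])CC1`.

The step is a closure of a five-membered ring by an aryl radical at an allyl group.

Reading the drawing: C8 is the radical carbon of the aryl ring, and it sits ortho to the ring carbon bearing the amide nitrogen. The carboxylic acid occupies the other ortho position. Para to that nitrogen stands a seven-membered ring carrying a pyrimidine. The amide nitrogen also holds a para-methoxybenzoyl group and the allyl group. C5 is the inner alkene carbon, and C6 is the terminal one.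

One bond forms, C5-C8, and nothing is drawn as breaking. The new ring runs through C8, the nitrogen-bearing ring carbon, the nitrogen, the allyl methylene and C5. C6-C5 turns into a single bond, and the product is drawn with the unpaired electron on C6, a methylene end.

So how far apart are C5 and C8 in the transition structure, and how much has C6-C5 stretched there? The optimised saddle point shows C5-C8 measuring 2.32 Å at the saddle point, along with C6-C5 at 1.34 Å at the transition state. Against that stands a C5-C8 distance of 1.52 Å at the path's end. For C6-C5 itself, the comparison is a C6-C5 distance of 1.32 Å in the path's first minimum against a C6-C5 distance of 1.48 Å at the end of the path.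

Now the energies: numbers mean gas-phase electronic energy, counted from the minimum on the reactant side. Both energies and geometries come from OrbMol v2, a neural network potential.

How high is the climb? The ring closure faces a 2.7 kcal/mol barrier. One starting conformer stands behind the barrier.

And where does the step finish? The computation gives a reaction energy that comes to -35.0 kcal/mol between the minima at either end. The potential was trained to match ωB97M-V in def2-TZVPD.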